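What does the step `Clc1ccccc1[C:3]#[N+:7][O-:4].COC(=O)[C:5]#[C:1]C(F)(F)F>>COC(=O)[c:5]1[o:4][n:7][c:3](-c2ccccc2Cl)[c:1]1C(F)(F)F` make from its two molecules, and where does it stand among the steps of its class?

On the left, `[O-:4][N+:7]#[C:3]c1ccccc1Cl` has a benzene ring on C3, and that ring carries a chlorine on the carbon next to the one bonded to C3. C3 is joined to N7 by a triple bond, and N7 is joined to O4; N7 bears a formal positive charge and O4 a formal negative charge. The other molecule, `COC(=O)[C:5]#[C:1]C(F)(F)F`, is an alkyne with a triple bond between C1 and C5. C5 carries a methyl ester group, bonded through its carbonyl carbon, and C1 carries a trifluoromethyl group. Neither alkyne carbon bears a hydrogen. The step drawn here, read from left to right, is a 1,3-dipolar cycloaddition of a nitrile oxide to an alkyne.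

The right side is one molecule, `COC(=O)[c:5]1[o:4][n:7][c:3](-c2ccccc2Cl)[c:1]1C(F)(F)F`, which holds a ring of five atoms, running O4, N7, C3, C1, C5 and back to O4. Two bonds are new on the product side: C3-C1 and O4-C5. C3-C1 joins the carbon bearing the chlorophenyl group to the carbon bearing the trifluoromethyl group, and O4-C5 joins the oxygen to the carbon bearing the ester group. No link between two atoms is gone. What is gone is the triple bond of each molecule on the left. The product is drawn with no formal charges.

The energies are electronic, in the gas phase; reaction energies are differences between the separate, relaxed molecules of the two sides; one set of geometries, optimised at B3LYP-D3(BJ)/def2-SVP, serves both levels. At B3LYP-D3(BJ)/def2-SVP this step's reaction energy is -83.4 kcal/mol; at B3LYP-D3(BJ)/def2-TZVP it is -75.6 kcal/mol, a shift of +7.8 kcal/mol. Over 231 counted steps of this class, the median shift is +6.5 kcal/mol, with eight of ten between +5.4 kcal/mol and +7.7 kcal/mol; among those counted, this step lies over that span. Given a further step of the class, the class's rule gives that step's reaction energy at B3LYP-D3(BJ)/def2-TZVP as the one at B3LYP-D3(BJ)/def2-SVP plus 6.5 kcal/mol, with a margin of 1.2 kcal/mol (how far that span reaches from its median); the margin tells how well the one level can stand in for the other in this class, not how accurate either is. For this step the rule yields -83.4 kcal/mol plus 6.5 kcal/mol, that is -76.9 kcal/mol, against -75.6 kcal/mol at B3LYP-D3(BJ)/def2-TZVP, 1.3 kcal/mol away, outside the margin. This step's reaction energy is better taken from ωB97M-V/def2-TZVP, which on the same geometries gives -88.0 kcal/mol.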